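`C[CH2:9][OH:8].CCC/[CH:1]=[N:3]/C>>C[CH:9]=[O:8].CCC[CH2:1][NH:3]C`

`C[CH2:9][OH:8].C/[N:3]=[CH:1]/c1cccnc1>>C[CH:9]=[O:8].C[NH:3][CH2:1]c1cccnc1`

One class holds both reactions shown: taken from left to right as drawn, either one is an uncatalysed transfer of two hydrogens from an alcohol to an imine.

One group separates the two reactions: the propyl member carries a propyl chain on the imine carbon C1, and the 3-pyridyl member carries a pyridine ring, bonded to C1 through a ring carbon. The left-hand side of each holds ethanol and an imine with a double bond between C1 and N3, and a methyl group on N3. The right-hand side of each holds acetaldehyde and a secondary amine. In the propyl member, that amine has a butyl chain on N3; in the 3-pyridyl member, it has a pyridylmethyl group there.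

The bond changes are the same in both members. H9-C1 forms and H8-N3 forms. H9-C9 breaks on the ethanol carbon, and O8-H8 breaks at the hydroxyl group. C1-N3 drops to a single bond, and C9-O8 rises to a double bond.

On the left-hand side, the changed group is bonded directly to C1, an atom double-bonded to N3. On the right-hand side, it is bonded directly to C1, which now carries the former H9 and is single-bonded to N3. None of the group's own atoms, the ring nitrogen included, has a bond that changes. C9 and O8 stand in the other molecule on both sides.

At neither level is a structure relaxed again: reactants and products stand as optimised at B3LYP-D3(BJ)/def2-SVP; two reaction energies within 1.0 kcal/mol of each other are too close to call; otherwise the more negative one is named as the lower; either member's reaction energy is a difference between the separate, relaxed molecules of the two sides: right-hand side less left-hand side; neither the kind of energy nor the medium changes: each number is an electronic reaction energy in the gas phase.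

At B3LYP-D3(BJ)/def2-SVP, -5.3 kcal/mol is computed as the reaction energy of the propyl member, -2.7 kcal/mol as that of the 3-pyridyl member; the two differ by 2.6 kcal/mol, with the propyl member the lower.

Taken at B3LYP-D3(BJ)/def2-TZVP, the reaction energy is -3.8 kcal/mol in the propyl member's case and -1.1 kcal/mol in the 3-pyridyl member's, so that the propyl member lies 2.7 kcal/mol lower.

The difference, the 3-pyridyl member's reaction energy less the propyl member's, is what a formal exchange would cost or give: the 3-pyridyl member's reaction forwards together with the propyl member's backwards.

Putting B3LYP-D3(BJ)/def2-TZVP in place of B3LYP-D3(BJ)/def2-SVP shifts the propyl member's reaction energy by +1.5 kcal/mol and the 3-pyridyl member's by +1.6 kcal/mol; the difference was +2.6 kcal/mol and becomes +2.7 kcal/mol: a change of 0.1 kcal/mol.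

For 166 pairs from 154 reactions of the class, signs aside, the median is 2.0 kcal/mol for a reaction energy's shift and 0.3 kcal/mol for a difference's change, and 0.7 kcal/mol bounds the change in eight pairs out of ten; a lower member can be named at B3LYP-D3(BJ)/def2-SVP in 111 pairs: at B3LYP-D3(BJ)/def2-TZVP the same member is lower in 110, the other in none, and the call is too close in 1; this pair is part of that count.

For a pair of the class that was not counted, take the difference at B3LYP-D3(BJ)/def2-TZVP to be its value at B3LYP-D3(BJ)/def2-SVP: within 0.7 kcal/mol of that value eight times out of ten; of the 111 ranked pairs the ranking survives in 110; one reaction energy alone shifts by 2.0 kcal/mol in the median, at least double the 0.3 kcal/mol of a difference; agreement between the two settings is counted; the accuracy of either level is a separate matter.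

This pair: a change of 0.1 kcal/mol in the difference, within the 0.7 kcal/mol that covers eight pairs in ten; the ranking is the same both times: the propyl member lies lower at B3LYP-D3(BJ)/def2-SVP and at B3LYP-D3(BJ)/def2-TZVP.

How often such an estimate holds was counted on some computed cases of the class; for further cases it may hold less often.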